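`[CuH:1]<-1<-2(<-[P](c3c([P]2(C)C)cccc3)(C)C)<-[CH:4](=[CH2:3]1)[C@@H]1CC(c2c(S1)cccc2)=O`

The organic partner is a thiochromanone, a benzene ring fused to a ring that holds sulfur and a ketone, and it sits on copper through the vinyl group on the ring carbon beside sulfur, held side-on by C3 and C4 of that group. The step of this vinyl thiochromanone complex is `[CuH:1]<-1<-2(<-[P](c3c([P]2(C)C)cccc3)(C)C)<-[CH:4](=[CH2:3]1)[C@@H]1CC(c2c(S1)cccc2)=O>>[Cu:1]<-1(<-[P](c2ccccc2[P]1(C)C)(C)C)[CH2:3][CH2:4][C@H]1Sc2ccccc2C(=O)C1`.

In the starting complex Cu1 carries bis(dimethylphosphino)benzene. Both phosphorus atoms of that ligand lend electrons to Cu1 in the drawn start and stay on it in the drawn end, and Cu1 also holds the hydride H1. The change drawn is an insertion of an alkene into a copper-hydrogen bond that leaves copper on the end carbon. As the drawing has it, C4-H1 forms while Cu1-H1 and Cu1-C4 break. The sulfur, the ketone and the fused benzene ring keep their bonds, and the ring carbon bearing the vinyl group stays attached to C4.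

The drawing leaves several questions open. Does the opposite placement of copper enter the account? Do other groups of the molecule compete with the vinyl group? Which spin state applies? How far has H1 moved at the saddle point, and does Cu1 still hold C4 there? Does the C3-C4 link stretch as the alkene is consumed? What can be said of the lengths after the step? How tall is the barrier, does the step run uphill or downhill, and what do the energies leave aside?

Both energies and geometries were obtained with OrbMol v2 (a neural network potential); the potential was trained to reproduce ωB97M-V/def2-TZVPD, and a small network, taught at that level on copper hydride insertions that leave copper on the inner carbon and on like steps at other metals, but on none that leave copper on the end carbon, corrected both geometries and energies.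

The direction of addition was set by the drawing and not found by the calculation, and the direction with Cu1 on C4 is not told here. No other reactive group of the molecule was tried. All three points were computed with paired spins, as a singlet.

The moving hydrogen comes first. Cu1-H1 is 1.56 Å before the step and 1.62 Å in the transition state. C4-H1 is 1.62 Å in the transition structure. The metal-carbon contact comes next. Cu1-C4 goes from 2.11 Å before the step to 2.10 Å at the saddle. The alkene link follows. C4-C3 moves from 1.37 Å before the step to 1.42 Å in the transition structure. Bond lengths at the end are left out, as too few were checked.

The energies complete the answer.

Counting starts at the first minimum, in gas-phase electronic energy.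

The step faces a 7.7 kcal/mol barrier.

The barrier is that of a single starting conformer.

The end lies 16.0 kcal/mol below the start. That same saddle point sets 23.7 kcal/mol for the reverse step. Zero-point energy is missing from the electronic energies, and a hydrogen moves in this step.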